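Let us put the step on the board as drawn: `N#C[C:5]1=[CH:3][C@H:4]2[CH2:9][CH2:2][C@@H:6]1[C:7]([N+](=O)[O-])=[C:11]2C(F)(F)F>>N#C[c:5]1[cH:6][c:7]([N+](=O)[O-])[c:11](C(F)(F)F)[cH:4][cH:3]1.[CH2:2]=[CH2:9]`.

The forecaster thought at once of the driving force, and it expected that force to be very large. Before we follow that thought, we read the drawing slowly. C5 and C3 share one double bond, and C7 and C11 share the other. C5 bears the cyano group, C7 the nitro group and C11 the trifluoromethyl group. C4 and C6 are the bridgeheads, and they are tied to each other through the saturated bridge of C9 and C2. Two bonds must break, C4-C9 and C6-C2. The bridge leaves as ethylene, and C2-C9 rises to a double bond. The step drawn here, read from left to right, is a retro-Diels-Alder loss of an alkene from a bicyclooctadiene to an arene.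

Now we take up the forecast again. The forecaster reasoned that the arene and the free olefin should lie so far below the reactant that the transition state would be early. It expected only a moderate stretch of the breaking bonds at such a point. The forecaster argued that both bonds would have to loosen before the stabilization of the new ring could be felt. It expected the three groups on the ring to lower the barrier a little, since they should stabilize developing radical or partial negative character at the ring carbons.

The forecaster also reasoned that the two breaking bonds would differ. Let us look at their neighbours on the board. C6 has C5 and C7 beside it, with the cyano and nitro groups on them. C4 has C3, which bears only hydrogen, and C11 with the trifluoromethyl group. The forecaster mistakenly thought that partial unpairing should be better stabilized at C6 than at C4, though it is unpairing at C4, not C6, that spreads onto the carbons bearing the cyano and nitro groups. It expected C6-C2 to be the longer of the two at the transition state, and it expected C4-C9 to stay somewhat shorter.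

Now we turn to the calculation, and we start with the height of the climb. For that climb, here the level is ωB97M-V/def2-TZVP//B3LYP-D3(BJ)/def2-SVP in the gas phase, energies are told in electronic energy and a barrier is measured from the minimum at the reactant end of the path, save where something else is named. The calculation finds a 35.5 kcal/mol barrier above the minimum at the reactant end of the path, in electronic energy at ωB97M-V/def2-TZVP//B3LYP-D3(BJ)/def2-SVP in the gas phase. The blind forecast of 37.0 kcal/mol for the barrier in electronic energy above the minimum at the reactant end of the path at ωB97M-V/def2-TZVP//B3LYP-D3(BJ)/def2-SVP in the gas phase turned out 1.5 kcal/mol too high, which counts as a hit. The other energy we can write beside it is a reaction energy that comes to 4.0 kcal/mol between the minima at the two ends of the path, in electronic energy at ωB97M-V/def2-TZVP//B3LYP-D3(BJ)/def2-SVP in the gas phase. At this level and between these minima the step is uphill, so the guess that the products would lie far below the reactant does not hold.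

Next we draw the saddle point itself, which has a single imaginary frequency of 533i cm-1. We take the bridgehead next to C3. The path starts from a C4-C9 distance of 1.58 Å at the reactant end of the path, and the saddle point shows a C4-C9 distance of 2.18 Å at the transition state. The forecast of 2.20 Å for C4-C9 turned out 0.02 Å too long, which counts as a hit. Now we cross to the bridgehead next to C5. Here the path starts from a C6-C2 distance of 1.57 Å at the reactant end of the path, and the saddle point shows a C6-C2 distance of 2.05 Å at the transition state. The forecast of 2.32 Å for C6-C2 turned out 0.27 Å too long. Side by side on the board, C4-C9 at the transition state, 2.18 Å, is longer than C6-C2, 2.05 Å. The guess that C6-C2 would be the longer of the two does not hold.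

Now the electrons, and we fix our terms for them. Charges are IAO charges and bond orders are Wiberg bond orders in the IAO basis, at B3LYP-D3(BJ)/def2-SVP. On the bridge carbon C2 we write a charge of -0.24 e on C2 at the reactant end of the path and a charge of -0.27 e on C2 at the transition state. Its partner C9 carries a charge of -0.23 e on C9 at the reactant end of the path and a charge of -0.26 e on C9 at the transition state.

How far have the two breaking bonds come? The saddle point has a C4-C9 bond order of 0.42 and a C6-C2 bond order of 0.49. C4-C9 has covered 56% of the way to its product bond order, and C6-C2 has covered 49% of the way to its product bond order. Let us go round the ring at the same point, where we find a C4-C3 bond order of 1.23, a C4-C11 bond order of 1.21 and a C5-C6 bond order of 1.15. We add a C6-C7 bond order of 1.19, a C3-C5 bond order of 1.57 and a C7-C11 bond order of 1.54. Inside the departing bridge stands a C2-C9 bond order of 1.44. On average the two breaking bonds stand at 52% of their change in bond order, with a synchronicity of 0.94 at the transition state. Along the path the bonds change in one stage. As for the place of the saddle point between the two ends, the blind forecast that the transition state would be early does not hold: the transition state is central.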